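`O=[c:4]1[o:5][c:6](-c2ccc(-c3cc(F)cc(F)c3)o2)[n:1][s:3]1`

The bonds to be broken and made lie at C6-O5, S3-C4 and their neighbours, labelled in this drawing: `O=[c:4]1[o:5][c:6](-c2ccc(-c3cc(F)cc(F)c3)o2)[n:1][s:3]1>>O=[C:4]=[O:5].Fc1cc(F)cc(-c2ccc([C:6]#[N+:1][S-:3])o2)c1`. The step drawn here, read from left to right, is a loss of carbon dioxide from a 1,3,4-oxathiazol-2-one to a nitrile sulfide. The reactant is one molecule built on a five-membered ring of two carbons, one oxygen, one nitrogen and one sulfur. C4 is the carbonyl carbon of that ring: it carries an oxygen outside the ring and is bonded to O5 and S3. C6 is bonded to O5 and N1, and N1 and S3 are direct neighbours. Outside the ring, C6 carries a furan through one of the two carbons next to the furan oxygen; the other such carbon carries a phenyl ring with a fluorine on each of its two meta positions. N1 and S3 carry no substituent. Two separate molecules stand on the product side. C6-O5 breaks and S3-C4 breaks, which cuts the ring in two places. One fragment holds C4, O5 and the carbonyl oxygen and is carbon dioxide. C4-O5 rises to a double bond. The other fragment is the nitrile sulfide, an open chain running from the furan through C6 and N1 to S3. C6-N1 is drawn there as a triple bond. The drawing puts a formal positive charge on N1 and a formal negative charge on S3, and the reactant carries no formal charges. The energies are electronic, in the gas phase; one set of geometries, optimised at B3LYP-D3(BJ)/def2-SVP, serves both levels; each reaction energy is taken between the separate, relaxed molecules of the two sides. This step's reaction energy reads 13.3 kcal/mol at B3LYP-D3(BJ)/def2-SVP and 22.2 kcal/mol at ωB97M-V/def2-TZVP: a shift of +8.9 kcal/mol. In this class, with 261 steps counted, the same change of level shifts the reaction energy by +7.5 kcal/mol in the median, by +6.1 kcal/mol to +9.0 kcal/mol in eight of ten; this step is among those counted and lies inside that span. For a further step in this class, add 7.5 kcal/mol to its reaction energy at B3LYP-D3(BJ)/def2-SVP to estimate the one at ωB97M-V/def2-TZVP, usually to within 1.5 kcal/mol, that span's farthest reach from its median; the margin is on the shift between the two levels alone, not on how accurate either level is. For this step the rule yields 13.3 kcal/mol plus 7.5 kcal/mol, that is 20.8 kcal/mol; the calculation at ωB97M-V/def2-TZVP has 22.2 kcal/mol; 1.4 kcal/mol apart, inside the margin.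

How often such an estimate holds was counted on some computed cases of the class; for further cases it may hold less often.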